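In `[CH:9]#[N+:7][NH-:3].COC(=O)[C:4](CO)=[CH2:8]>>COC(=O)[C@@:4]1(CO)[NH:3][N:7]=[CH:9][CH2:8]1` the bonds to be made are C9-C8 and N3-C4, and what has to give way is one bond each of the multiple bonds C9-N7 and C8-C4. As drawn, from left to right, this step is a 1,3-dipolar cycloaddition of a nitrile imine to an alkene. The nitrile imine `[CH:9]#[N+:7][NH-:3]` is a chain of three heavy atoms: C9 carries one hydrogen and is triply bonded to N7, which bears a positive formal charge, and N3 carries one hydrogen and a negative formal charge. The alkene `[CH2:8]=[C:4](CO)C(=O)OC` has a methylene end at C8, doubly bonded to C4, and C4 carries a methyl ester group and a hydroxymethyl group. The product `COC(=O)[C@:4]1(CO)[CH2:8][CH:9]=[N:7][NH:3]1` is a single uncharged molecule built on a five-membered ring. The ring runs C4, N3, N7, C9, C8 and back to C4. In it, C9-N7 is a double bond and C8-C4 is a single bond. N3 is an amine nitrogen carrying its hydrogen, and N7 is an imine nitrogen. C8 is now a ring methylene between C4 and C9. C4 is a stereocentre, drawn with one defined configuration and bonded to N3, C8 and its two groups. Each reaction energy is taken between the separate, relaxed molecules of the two sides; the comparison is of electronic energies in the gas phase; only the level of the energy changes: the geometries are those of B3LYP-D3(BJ)/def2-SVP. This step's reaction energy is -65.2 kcal/mol at B3LYP-D3(BJ)/def2-SVP and -70.3 kcal/mol at ωB97M-V/def2-TZVP: the reaction energy shifts by -5.1 kcal/mol. Within the class, over 323 counted steps, the median shift is -5.1 kcal/mol and eight of ten fall between -6.4 kcal/mol and -2.9 kcal/mol; among those counted, this step lies inside that span. For a further step of this class, the estimate of the reaction energy at ωB97M-V/def2-TZVP is the value at B3LYP-D3(BJ)/def2-SVP less 5.1 kcal/mol, usually to within 2.2 kcal/mol, that span's farthest reach from its median; the margin is on the shift between the two levels alone, not on how accurate either level is. Worked on this step, -65.2 kcal/mol less 5.1 kcal/mol makes -70.3 kcal/mol: the value at ωB97M-V/def2-TZVP, to the tenth.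

How often such an estimate holds was counted on some computed cases of the class; for further cases it may hold less often.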